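`c1ccc([C:3](/[CH:5]=[CH:4]\[CH3:8])=[O:7])cc1>>c1ccc(/[C:3](=[CH:5]/[CH:4]=[CH2:8])[OH:7])cc1`

`COc1ccc([C:3](/[CH:5]=[CH:4]\[CH3:8])=[O:7])cc1>>COc1ccc(/[C:3](=[CH:5]/[CH:4]=[CH2:8])[OH:7])cc1`

Taken from left to right as drawn, each of the two reactions is a [1,5] sigmatropic shift of hydrogen from a methyl group, cis to the carbonyl group, to the oxygen of an enone or enal, giving a dienol.

The phenyl member and the 4-methoxyphenyl member share one reacting chain, C8, C4, C5, C3 and O7, with the former H8 as the hydrogen whose bonded partner differs between the two sides. On the left-hand side of each reaction stands an enone: O7 is double-bonded to C3, C5 is double-bonded to C4, and C8 is a methyl carbon that carries H8. On the right-hand side stands a dienol: O7 is a hydroxyl oxygen that carries the former H8, C3 is double-bonded to C5, and C8 is a methylene end double-bonded to C4. The bond changes are the same in both members. H8-O7 forms and H8-C8 breaks. C8-C4 rises to a double bond, and C5-C3 rises to a double bond. C4-C5 drops to a single bond, and C3-O7 drops to a single bond. The one group that is changed is the aryl group on C3: a phenyl ring in the phenyl member, a 4-methoxyphenyl ring in the 4-methoxyphenyl member. On both sides this group sits on C3, an atom whose bonds change. Its methoxy group lies further off, on the ring carbon opposite the one bonded to C3.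

Structures are not part of the comparison: reactants and products are the gas-phase ones in both media; a reaction energy is, for both members, the difference between the reactant and the product, each at its lowest located minimum, left-hand side subtracted from right-hand side; two reaction energies within 1.0 kcal/mol of each other are too close to call; otherwise the more negative one is named as the lower; what is compared throughout is the electronic reaction energy at B3LYP-D3(BJ)/def2-SVP.

The reaction energies in the gas phase are 9.9 kcal/mol (the phenyl member) and 10.7 kcal/mol (the 4-methoxyphenyl member); with a difference of 0.8 kcal/mol no lower member is named.

In a conductor-like polarizable continuum model of acetonitrile the reaction energy of the phenyl member is 8.9 kcal/mol and that of the 4-methoxyphenyl member 10.0 kcal/mol: a difference of 1.1 kcal/mol, and the phenyl member lies lower.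

The 4-methoxyphenyl member's reaction energy less the phenyl member's equals the energy of an exchange on paper, in which the 4-methoxyphenyl member's reaction runs forwards and the phenyl member's backwards.

The phenyl member's reaction energy shifts by -1.0 kcal/mol between the gas phase and the conductor-like model of acetonitrile; the 4-methoxyphenyl member's shifts by -0.7 kcal/mol: the difference goes from +0.8 kcal/mol to +1.1 kcal/mol, a change of 0.3 kcal/mol.

For 148 counted pairs from 120 reactions of the class, by size, reaction energies shift by 1.1 kcal/mol in the median and differences change by 0.3 kcal/mol; eight in ten differences change by no more than 0.7 kcal/mol; 89 pairs can be ranked in the gas phase, and in the conductor-like model of acetonitrile the ranking is unchanged in 85, reversed in none and lost, as too close, in 4; this pair was itself counted for the class.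

If a pair is a new one of this class, the difference in the conductor-like model of acetonitrile can be put equal to the one in the gas phase, a rule that is off by 0.7 kcal/mol or less eight times out of ten; of the 89 ranked pairs the ranking survives in 85; for a single reaction energy the median shift is 1.1 kcal/mol: at least twice a difference's 0.3 kcal/mol; whether the continuum model is right in itself, these counts do not say.

Held against that rule, this pair's difference changes by 0.3 kcal/mol, within the rule's 0.7 kcal/mol; the call is too close in the gas phase; in the conductor-like model of acetonitrile the lower reaction energy belongs to the phenyl member.

How often such an estimate holds was counted on some computed cases of the class; for further cases it may hold less often.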